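`Clc1ccccc1[N:9]=[N+:5]=[N-:7].O=C1OC(=O)[CH:8]=[CH:2]1`

What does exchanging the 4-fluorophenyl group on N9 of an aryl azide for a 2-chlorophenyl group do to the addition of that azide to `O=C1[CH:2]=[CH:8]C(=O)O1`? In both reactions the partner is this same five-membered ring, with its carbon-carbon double bond between C8 and C2, and in both the azide chain runs N9, N5, N7. For the 2-chlorophenyl member the reaction as drawn is `Clc1ccccc1[N:9]=[N+:5]=[N-:7].O=C1OC(=O)[CH:8]=[CH:2]1>>O=C1OC(=O)[C@H:8]2[N:7]=[N:5][N:9](c3ccccc3Cl)[C@@H:2]12`. Two bonds form in the same step, N9-C2 and N7-C8, closing a new five-membered ring of N9, N5, N7, C8 and C2. C2-C8 drops to a single bond, and N9-N5 drops to a single bond.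

The two members differ only in the aryl group on N9, an atom that gains a bond. The chlorine sits on the ring carbon next to the one carrying N9, the fluorine on the ring carbon opposite that one. What does this exchange do to the barrier? Do the two new bonds at the transition state look different from one member to the other? Where does the step end?

Here the level is ωB97M-V/def2-TZVP//B3LYP-D3(BJ)/def2-SVP in the gas phase, energies are told in electronic energy and a barrier is measured from the separated molecules, save where something else is named. On the barrier itself, from the 4-fluorophenyl member to the 2-chlorophenyl member the barrier in electronic energy above the separated molecules at ωB97M-V/def2-TZVP//B3LYP-D3(BJ)/def2-SVP in the gas phase goes down by 2.8 kcal/mol, from 15.8 kcal/mol to 13.0 kcal/mol.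

The aryl group stands on N9. The bond to ask about next is N9-C2, with N7-C8 beside it. In the optimised structures, N9-C2 at the transition state of the 4-fluorophenyl member, 2.06 Å, and N7-C8, 2.06 Å, are about the same, while N9-C2 at the transition state of the 2-chlorophenyl member, 2.03 Å, is shorter than N7-C8, 2.08 Å. How far has each bond come? The bond orders are of Wiberg's kind, in the IAO basis, at B3LYP-D3(BJ)/def2-SVP. Here, at the transition state of the 2-chlorophenyl member, N7-C8 and N9-C2 are about equally far along. Setting the members side by side, the two members are about the same in the N9-C2 distance, the N7-C8 distance, the share of its change in bond order that N9-C2 has made and the share of its change in bond order that N7-C8 has made, all at the transition state. As for the place of the saddle point on the path, the transition state is central in both members.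

Now the end of the step. The reaction energy in electronic energy between the separate, relaxed molecules of the two sides at ωB97M-V/def2-TZVP//B3LYP-D3(BJ)/def2-SVP in the gas phase for the 4-fluorophenyl member, -24.2 kcal/mol, is higher than that for the 2-chlorophenyl member, -26.1 kcal/mol. A second reading of the barriers closes the answer. The barrier in electronic energy above the separated molecules at B3LYP-D3(BJ)/def2-SVP in the gas phase for the 4-fluorophenyl member, 10.1 kcal/mol, is higher than that for the 2-chlorophenyl member, 8.0 kcal/mol.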